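Bonds to make in `[N-:9]=[N+:2]=[O:5].COC(OC)[C:7](C)=[CH2:8]>>COC(OC)[C@:7]1(C)[O:5][N:2]=[N:9][CH2:8]1`: O5-C7 and N9-C8; bonds to break outright: none. The step drawn here, read from left to right, is a 1,3-dipolar cycloaddition of nitrous oxide to an alkene.

Left side, two separate molecules. The first is nitrous oxide, `[N-:9]=[N+:2]=[O:5]`, a chain of three atoms with N2 in the middle, double bonds from N2 to both N9 and O5, a formal minus charge on N9 and a formal plus charge on N2. The second is the alkene `COC(OC)[C:7](C)=[CH2:8]`, whose double bond is C7-C8. C8 is a methylene end with two hydrogens. C7 carries a methyl group and a dimethoxymethyl group, whose central carbon holds two methoxy groups and one hydrogen.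

Right side, one molecule: `COC(OC)[C@:7]1(C)[O:5][N:2]=[N:9][CH2:8]1`. Its five-membered ring runs C7, O5, N2, N9, C8 and back to C7. O5-N2 drops to a single bond. C7-C8 drops to a single bond. The ring's one double bond lies between N2 and N9, and the product carries no formal charges. C7 now has four different substituents, namely O5, C8, the methyl group and the dimethoxymethyl group, and the product is drawn with one specified configuration at that carbon.

The two levels differ in how the energy is computed, not in the structures: the geometries are those of B3LYP-D3(BJ)/def2-SVP; a reaction energy is the difference between the separate, relaxed molecules of the two sides; all energies are electronic energies in the gas phase. At B3LYP-D3(BJ)/def2-SVP this step's reaction energy is -11.5 kcal/mol; at ωB97M-V/def2-TZVP it is -15.4 kcal/mol: a shift of -3.9 kcal/mol. Within the class, over 152 counted steps, the median shift is -5.0 kcal/mol and eight of ten fall between -6.2 kcal/mol and -3.9 kcal/mol; among those counted, this step lies at the upper end of that span. As to a further step of the class, take 5.0 kcal/mol off the value at B3LYP-D3(BJ)/def2-SVP, and the result estimates that step's reaction energy at ωB97M-V/def2-TZVP, with a margin of 1.2 kcal/mol (how far that span reaches from its median); it is the shift's spread that the margin measures: how near either level comes to the true value is another matter. Worked on this step, -11.5 kcal/mol less 5.0 kcal/mol makes -16.5 kcal/mol; the value computed at ωB97M-V/def2-TZVP is -15.4 kcal/mol, 1.1 kcal/mol away, inside the margin.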